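`CCC[C:7]1([N+:5](=[O:6])[O-:2])CCCC[CH2:9]1`

Notes for later. C7 is a ring carbon bearing the nitro group and a propyl chain, and C9, the ring methylene next to it, bears H9 and one further hydrogen. The step as drawn: `CCC[C:7]1([N+:5](=[O:6])[O-:2])CCCC[CH2:9]1>>CCC[C:7]1=[CH:9]CCCC1.[N:5](=[O:6])[OH:2]`. The step drawn here, read from left to right, is a five-centre loss of nitrous acid from a nitroalkane.

The left side is one molecule, `CCC[C:7]1([N+:5](=[O:6])[O-:2])CCCC[CH2:9]1`: a cyclohexane ring with the nitro group and the propyl chain on the same ring carbon. The nitro group is drawn with separated charges: N5 carries a formal plus, O2 a formal minus, and O6 is the doubly bonded oxygen. The right side is two molecules. The first, `CCC[C:7]1=[CH:9]CCCC1`, is a cyclohexene with the propyl chain on the alkene carbon C7 and a single hydrogen on the alkene carbon C9. The second, `[O:6]=[N:5][OH:2]`, is nitrous acid, with N5 doubly bonded to O6 and the former H9 attached to O2; it carries no formal charge on any atom. The one new bond to hydrogen is H9-O2, which forms on the oxygen that held the formal minus. H9-C9 breaks, and C7-N5 breaks in the same step, which detaches the nitrogen from the ring. C9-C7 rises to a double bond.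

Energies, geometries and harmonic frequencies alike come from B3LYP-D3(BJ)/def2-SVP, gas phase; both reaction energies are differences between the separate, relaxed molecules of the two sides, product side less reactant side; throughout this class one molecule becomes two; free energies are for ideal gases at 298.15 K, each species at 1 atm; the entropy term of a correction is minus that temperature times the change of entropy, so a loss of entropy gives it a plus sign. This step's reaction energy: 26.8 kcal/mol in electronic energy, 9.0 kcal/mol in free energy; the correction is -17.8 kcal/mol. One molecule ends as two, so vibration has turned into free motion: the entropy term alone comes to -14.3 kcal/mol; beside the entropy term stands -3.5 kcal/mol of zero-point energy and thermal enthalpy. Over 8,900 computed steps of every class in which one molecule becomes two (up to 27 non-hydrogen atoms), the corrections have -15.2 kcal/mol as their median, and four in five of them lie from -17.1 kcal/mol to -13.4 kcal/mol; for a step whose class is not counted, that gives the rule by the count of molecules: electronic reaction energy less 15.2 kcal/mol, margin 1.9 kcal/mol. That margin comes from the steps counted, most of which lose a small molecule, and does not hold for every class: many steps that split a molecule take off about 18 kcal/mol. Within the class, over 94 counted steps, the correction has its median at -16.6 kcal/mol; -17.7 kcal/mol to -15.7 kcal/mol holds four of five; the step told here stands under that range. For a further step of the class: take 16.6 kcal/mol off its electronic reaction energy to obtain the one in free energy; margin 1.1 kcal/mol, that range's farthest reach from its median, which covers at least four in five of the counted steps; neither margin says how accurate a reaction energy is at this level: each measures the spread of the correction. On this step, by the count of molecules alone, 26.8 kcal/mol less 15.2 kcal/mol gives 11.6 kcal/mol, which lies 2.6 kcal/mol from the computed 9.0 kcal/mol: outside the count's margin of 1.9 kcal/mol. With the class known, 26.8 kcal/mol less 16.6 kcal/mol comes to 10.2 kcal/mol, which leaves 1.2 kcal/mol to the computed 9.0 kcal/mol, outside the class's margin of 1.1 kcal/mol; the nearer estimate is the class's.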